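`Fc1c(F)c(F)c([C:9]([CH2:2][O:8][CH:6]=[CH2:5])=[CH2:4])c(F)c1F`

C9 carries a pentafluorophenyl ring, and its neighbours are the atoms that react: `Fc1c(F)c(F)c([C:9]([CH2:2][O:8][CH:6]=[CH2:5])=[CH2:4])c(F)c1F>>Fc1c(F)c(F)c([C:9](=[CH2:2])[CH2:4][CH2:5][CH:6]=[O:8])c(F)c1F`. On the left, C9 has a double bond to the methylene end C4 and a single bond to C2. C2 is a methylene group that holds the ether oxygen O8, and O8 sits on the vinyl group made up of C6 and C5. C5 is the other methylene end. Reading across the arrow, C5-C4 forms and O8-C2 breaks. The drawing demands more: C6-O8 rises to a double bond, which gives an aldehyde group, and C2-C9 rises to a double bond. C5-C6 and C9-C4 each drop to a single bond. The fluorinated ring stays on C9 on both sides.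

The step drawn here, read from left to right, is a Claisen-type [3,3]-sigmatropic rearrangement of an allyl vinyl or allyl aryl ether, sulfide or amine. In the calculation the reacting atoms form a ring of six atoms at the transition state, and these lie roughly as in the boat form of cyclohexane.

From these structures the forecaster expected a single concerted passage through one transition state. The forecaster reasoned that O8-C2 should change ahead of C5-C4 because the carbon-oxygen bond would be weak and polar. The forecaster judged that the transition state should be central because the reorganisation of bonds would be considerable at the saddle point. The forecaster reasoned that a boat should cost more energy than a chair, and it guessed its barrier from that.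

For the energies that now come in, unless something else is named, barriers are counted from the minimum at the reactant end of the path and given in electronic energy, in the gas phase, at B3LYP-D3(BJ)/def2-SVP. By bond order is meant the Wiberg bond order in the IAO basis, by charge the IAO charge.

Look at C5 and C4, and at O8 and C2: 4% of the way along the stretch of the path in which the bonds change, the electronic energy at B3LYP-D3(BJ)/def2-SVP in the gas phase lies 16.8 kcal/mol above the minimum at the reactant end of the path; C5-C4 measures 2.68 Å (bond order 0.04), O8-C2 measures 1.48 Å (0.88).

Where does the transition state lie? The transition state lies at 42% of the stretch of the path in which the bonds change. On its position, the blind forecast that the transition state would be central holds: the two forming and breaking bonds have made 43% of their change in bond order at the transition state, on average: by that measure (under 40% early, over 60% late) it is central; where it lies on the way, in per cent of the stretch, is another measure.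

Do C5-C4 and O8-C2 change together or one after the other? The blind forecast that O8-C2 would change before C5-C4 along the path has the numbers leaning in its favour: they put O8-C2 ahead, though not by enough on every measure for a firm call. Bond by bond, O8-C2 is half changed at 40% of the stretch of the path in which the bonds change, and C5-C4 is half changed at 54% of that stretch. The blind forecast that the path would run in one stage holds: the path has a single stage.

How high is the saddle point? The calculation puts the climb at a 37.1 kcal/mol barrier above the minimum at the reactant end of the path, in electronic energy at ωB97M-V/def2-TZVP//B3LYP-D3(BJ)/def2-SVP in the gas phase. Beside it stands a 31.6 kcal/mol barrier above the minimum at the reactant end of the path, in electronic energy at B3LYP-D3(BJ)/def2-SVP in the gas phase. The blind forecast of 32.0 kcal/mol for the barrier in electronic energy above the minimum at the reactant end of the path at B3LYP-D3(BJ)/def2-SVP in the gas phase lies 0.4 kcal/mol over the calculated value and counts as a hit.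

Then come C5-C4 and O8-C2 once more: 99% of the way along the stretch of the path in which the bonds change, the electronic energy at B3LYP-D3(BJ)/def2-SVP in the gas phase lies 0.6 kcal/mol above the minimum at the reactant end of the path; C5-C4 measures 1.63 Å (bond order 0.94), O8-C2 measures 2.39 Å (0.04).

From the point at 99% of that stretch the energy has 15.8 kcal/mol yet to fall to the minimum at the product end of the path. The calculation gives a -15.2 kcal/mol reaction energy between the minima at the two ends of the path, in electronic energy at B3LYP-D3(BJ)/def2-SVP in the gas phase.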